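Notes to self on the dienol `C[C:6](=[C:2](C)C)/[CH:4]=[CH:7]\O`. Reading the drawing: the four reacting carbons form the chain C2, C6, C4, C7. C2 carries two methyl groups, C6 carries one methyl group, C4 carries a hydrogen, and C7 carries a hydrogen and the hydroxyl group. C6-C2 and C7-C4 are drawn as double bonds, joined by the single bond C6-C4.

The fork. Channel 1 is `C[C:6](=[C:2](C)C)/[CH:4]=[CH:7]\O>>C[C:6]1=[CH:4][C@@H:7](O)[C:2]1(C)C`. Here C2-C7 forms, so a four-membered ring closes; C6-C2 drops to a single bond, C7-C4 drops to a single bond, and C6-C4 rises to a double bond. The product is `CC1=C[C@@H](O)C1(C)C`. Channel 2 is `C[C:6](=[C:2](C)C)/[CH:4]=[CH:7]\O>>C[C:6]12[C:2](C)(C)[CH:4]1[CH:7]2O`. Here C6-C7 forms and C2-C4 forms, while C6-C2 drops to a single bond and C7-C4 drops to a single bond. The product `C[C:2]1(C)[CH:4]2[CH:7](O)[C:6]21C` has two three-membered rings that share the C6-C4 bond. In both channels the reacting atoms make a ring of four atoms at the transition state.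

What would one expect from the structures alone? The forecaster reasoned that channel 1 is an ordinary thermal ring closure of a diene, with the pi system expected to reorganise smoothly. It reasoned that the substitution of the two double bonds should keep the chain near the shape needed for closure. The forecaster thought that the methyl and hydroxyl groups would ease the twist of the chain ends. For channel 2 the forecaster argued that two bonds would have to be made at once with poor overlap, and that the product should lie high above the reactant. The forecaster expected that channel 1 would have the lower barrier by a wide gap.

Now the saddle points. A word on the measure: the bond orders are of Wiberg's kind, in the IAO basis, at B3LYP-D3(BJ)/def2-SVP on the data set's geometries. For channel 1, C2-C7 stands at 48% of its change in bond order at the transition state of channel 1, and the transition state of channel 1 is central. For channel 2, C6-C7 stands at 88% of its change in bond order at the transition state of channel 2, and C2-C4 stands at 50% of its change in bond order. On these two bonds side by side: at the transition state of channel 2, C2-C4 is less advanced than C6-C7. The calculation also gives a synchronicity of 0.73 at the transition state of channel 2, and the transition state of channel 2 is late.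

Next the energies, with the convention stated once: unless something else is named, an energy here is an electronic energy at B3LYP-D3/TZVP in the gas phase, and a barrier is counted from the reactant as the data set optimised it on its own. The energies are the RGD1 data set's own, at B3LYP-D3/TZVP; the set assigned each saddle point to its reaction with a trained classifier and reports no path followed from any of them at a DFT level; bond orders and charges are ours, at B3LYP-D3(BJ)/def2-SVP on the data set's geometries. On the two product sides, the calculation finds that the reaction energy in electronic energy at B3LYP-D3/TZVP in the gas phase (between the molecules of the two sides, each as the data set optimised it on its own) on channel 2, 29.9 kcal/mol, is higher than that on channel 1, 9.3 kcal/mol. On which barrier is which: the blind forecast that channel 1 would have the lower barrier holds: the barrier in electronic energy at B3LYP-D3/TZVP in the gas phase (above the reactant as the data set optimised it on its own) on channel 2, 72.9 kcal/mol, is higher than that on channel 1, 52.2 kcal/mol. The calculation gives the gap directly: the barrier in electronic energy at B3LYP-D3/TZVP in the gas phase (above the reactant as the data set optimised it on its own) of channel 2 lies 20.7 kcal/mol above that of channel 1. The verdict between the channels: channel 1 is favoured over channel 2, of the channels that the data set holds from this reactant. On the size of that gap: the blind forecast of 25.0 kcal/mol for the gap by which channel 1 would lie below the other, both barriers taken in electronic energy at B3LYP-D3/TZVP in the gas phase (above the reactant as the data set optimised it on its own), came out 4.3 kcal/mol too large.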